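Two drawings lie on the desk: the first reaction, `C[CH2:9]O[CH:13]=[O:3].C[C:11]#[N:5]>>C/[C:11](=[N:5]/[H])[O:3][CH:13]1O[CH:9]1C`, and the second reaction, `C=[C:2](N)[CH:4]=[C:15]=O.[O:10]=[CH2:14]>>C=[C:2](N)[C:15](=O)[CH:4]1[O:10][CH2:14]1`.

I read any scheme the same way, beginning with what each labelled atom is. Take the first reaction. C9 is the methylene carbon of the ethyl group in ethyl formate, joined to a methyl group and to the ester oxygen, and H9 is one of its two hydrogens. C13 is the formyl carbon of that molecule, with a hydrogen of its own, and O3 is its carbonyl oxygen. C11 is the nitrile carbon of acetonitrile, with a methyl group on it, and N5 is the nitrogen at the other end of the triple bond. The oxygen linking the ethyl group to the formyl carbon carries no label, yet it ends up in the ring of the product.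

Now the second reaction. C2 carries an amino group, is doubly bonded to a methylene end, and is joined by a single bond to C4. C4 has one hydrogen and a double bond to C15. C15 is the middle carbon of a ketene unit, with an unlabelled oxygen doubly bonded on its other side. So this partner is a ketene bearing an aminovinyl group. The other partner is formaldehyde, with C14 its carbon and O10 its oxygen.

Next, what changes in the ester and the nitrile. H9 leaves carbon for nitrogen: C9-H9 breaks and N5-H9 forms. O3 takes the nitrile carbon as a new partner, and C11-O3 forms. C11-N5 drops to a double bond. C13-O3 drops to a single bond. C13-C9 forms between two carbons that start in one molecule, with the unlabelled oxygen already bridging them, so that oxygen closes a three-membered ring with C13 and C9. Three bonds form and one breaks. At the saddle point the calculation has the reacting atoms in a ring of six: C9, H9, N5, C11, O3 and C13.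

The product is one molecule that was absent at the start: an epoxide with a methyl group on C9 and, on C13, the oxygen O3 leading out to C11. C11 now carries its methyl group, O3 and a double bond to N5, and N5 bears the former H9, so that end of the molecule is an imidate. Neither the formyl carbonyl nor the nitrile is left.

The ketene and formaldehyde change in another way. C4-C2 breaks and C15-C2 forms, so the aminovinyl group, still whole, swaps its seat from C4 to the neighbouring C15. C4-C15 drops to a single bond. C4-C14 forms and C4-O10 forms, and C14-O10 drops to a single bond, so the carbon and the oxygen of formaldehyde both end up on C4. The ring that closes holds C4, C14 and O10. Again three bonds form and one breaks. The product is a ketone: C15 keeps its oxygen and now sits between C2 and C4. C2 still has its amino group and its methylene end, and C4 keeps its hydrogen inside the epoxide. The ketene unit is gone.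

Read side by side, the two schemes share a good deal. Each ends in a three-membered ring of two carbons and one oxygen. Each ties its two molecules to each other by two new bonds, and in each two further bonds drop in order. They part on where the ring comes from. In the first reaction both ring carbons and the ring oxygen come from ethyl formate, and acetonitrile ends up as a side chain hanging off the ring. In the second reaction the ring is shared: one carbon from the ketene, one carbon and the oxygen from formaldehyde. The one bond that breaks joins carbon to hydrogen in the first reaction and carbon to carbon in the second. The starting molecules have no functional group in common.

Hydrogens can be counted straight off the drawings. Ethyl formate has six bonds to hydrogen and acetonitrile three; the amino ketene has five and formaldehyde two. In the second reaction each hydrogen stays on the atom that holds it at the start, while in the first reaction one hydrogen changes atom.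

Put the two drawings side by side and one or more of the bonds that form or break in the first reaction end at a hydrogen atom, in the second reaction none does; both start from two molecules and end as one; the two are paired because their electronic barriers lie within 5.0 kcal/mol, their heavy atoms within three, they share no molecule and are not of one class.

The level is ωB97M-V/def2-TZVP on geometries from B3LYP-D3(BJ)/def2-SVP in the gas phase throughout; each barrier is counted from the separated molecules. Temperature 298.15 K; zero-point and thermal terms from a frequency calculation at B3LYP-D3(BJ)/def2-SVP.

The barrier of the first reaction, kind by kind, in kcal/mol: 70.2 (electronic energy), 68.0 (with zero-point energy), 67.1 (enthalpy), 79.6 (free energy, harmonic, 1 atm), 77.7 (free energy, low modes after Grimme, 1 M).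

The second reaction's barrier in kcal/mol: electronic energy 68.2; with zero-point energy 68.5; enthalpy 68.0; free energy (harmonic, 1 atm) 78.6; free energy (low modes after Grimme, 1 M) 77.2.

Ethyl formate meets acetonitrile, and the ketene meets formaldehyde, each pair starting out as two separate molecules.

From 1 atm to 1 M both free-energy barriers fall by 1.9 kcal/mol at 298.15 K (RT ln 24.46): in each reaction two molecules become one saddle point. What is left of the last step once the standard state is set aside, about 0.0 in the first reaction and about +0.6 kcal/mol in the second, is the low modes' treatment after Grimme.

The first reaction's barrier is the higher by 2.0 kcal/mol in electronic energy; in free energy (low modes after Grimme, 1 M) no more than 1.0 kcal/mol lies between the two. Zero-point energy gives -2.5, the step to enthalpy -0.4, the step to free energy +1.9 and the last step -0.5 kcal/mol to the first reaction's barrier less the second's: in sum -1.5 kcal/mol, from +2.0 kcal/mol in electronic energy to +0.5 kcal/mol in free energy (low modes after Grimme, 1 M); a plus raises the first reaction's barrier against the second's. The largest of the four parts is that of zero-point energy; among pairs of this kind (a hydrogen at the changing bonds in one reaction alone; both from two molecules to one) drawn as this one is, computed alike, in which one step leads at all, it is that step in 57 of every 100; what zero-point energy gives, the step to free energy takes back in part. With zero-point energy the first reaction's barrier changes by -2.2 and the second reaction's by +0.3 kcal/mol: the lower step, by 2.5 kcal/mol, is the first reaction's.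

In the drawing of ethyl formate, C9-H9 sits on the methylene carbon of the ethyl group, right next to the ester oxygen.

Above 2,500 cm-1 the first reaction has nine modes in the two separate molecules and eight at the saddle point, the second seven and seven; in both the first count equals the number of bonds to hydrogen atoms; in the first reaction one bond to hydrogen breaks, C9-H9, and one such mode is missing at the saddle point; in the second reaction none breaks and none is missing.

Set the bonds to hydrogen against everything else, and of the two zero-point steps the modes above 2,500 cm-1 give -4.5 in the first reaction and 0.0 kcal/mol in the second, 4.5 kcal/mol apart, the lower in the first reaction; all other modes together give +2.3 in the first and +0.3 kcal/mol in the second.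

For our own pair of drawings, the one with a hydrogen moving from carbon to nitrogen set beside the one with its hydrogens staying put, the zero-point step is the lower where a hydrogen is among the atoms whose bonds form or break, as in 67 of 100 pairs of this kind; here every pair of the kind is counted, whichever step leads, and only the two zero-point steps are compared.

Stretches of bonds to hydrogen make up the modes above 2,500 cm-1; the first reaction's saddle point has one such stretch fewer than the two separate molecules, that of the bond to hydrogen that breaks, and that stretch's zero-point energy comes off the barrier; of the 4.5 kcal/mol that the modes above 2,500 cm-1 put between the two zero-point steps, all other modes together take back 2.0 kcal/mol.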